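`C1CC([NH2+:1][BH3-:5])C1.C[N:8]=[CH2:3]>>C1CC([NH:1][BH2:5])C1.C[NH:8][CH3:3]`

`Fc1ccc([NH2+:1][BH3-:5])cc1.C[N:8]=[CH2:3]>>Fc1ccc([NH:1][BH2:5])cc1.C[NH:8][CH3:3]`

As drawn, from left to right, either reaction is a transfer of two hydrogens from an amine borane to an imine.

Both reactions share the imine, in which N8 carries a methyl group and a double bond to the methylene carbon C3. Both also share the reacting core of the amine borane: N1, formally positive, is bonded to B5, formally negative; N1 carries H1, and B5 carries H5 and two further hydrogens. Two bonds break and two form in each reaction. H1-N1 breaks and H1-N8 forms, which passes H1 from nitrogen to nitrogen; B5-H5 breaks and H5-C3 forms, which passes H5 from boron to carbon. C3-N8 drops to a single bond. The one group that is changed stands on N1, the atom whose bond to H1 breaks. In the cyclobutyl member it is a four-membered carbon ring, joined to N1 through one ring carbon; in the 4-fluorophenyl member it is a benzene ring, joined to N1 through one ring carbon, with fluorine on the ring carbon opposite. The imine gives dimethylamine in both reactions, with C3 now a methyl carbon and the former H1 on N8. The boron product keeps the changed group, one hydrogen on N1 and two hydrogens on B5, and is neutral as drawn in each member.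

Every barrier below is an electronic energy in the gas phase; which barrier is the lower is said only for gaps over 1.0 kcal/mol; for either member a barrier is the height above the separated molecules; the energies at both levels rest on the geometries optimised at B3LYP-D3(BJ)/def2-SVP. For the cyclobutyl member the barrier at M06-2X/def2-TZVP is 12.2 kcal/mol, for the 4-fluorophenyl member it is 9.0 kcal/mol; the gap is 3.2 kcal/mol, and the lower barrier is the 4-fluorophenyl member's. At ωB97M-V/def2-TZVP the barrier is 13.7 kcal/mol for the cyclobutyl member and 9.5 kcal/mol for the 4-fluorophenyl member, a gap of 4.2 kcal/mol with the 4-fluorophenyl member as the lower. From M06-2X/def2-TZVP to ωB97M-V/def2-TZVP the cyclobutyl member's barrier moves by +1.5 kcal/mol and the 4-fluorophenyl member's by +0.5 kcal/mol; the gap, the 4-fluorophenyl member's barrier less the cyclobutyl member's, goes from -3.2 kcal/mol to -4.2 kcal/mol: a move of 1.0 kcal/mol. Taking the counted pairs of the class together, 148 pairs of 122 reactions, the median size of a barrier's move is 1.8 kcal/mol, that of a gap's move 0.3 kcal/mol; 0.6 kcal/mol or less holds for eight of ten gaps; 90 of the pairs have a gap that is called at M06-2X/def2-TZVP: at ωB97M-V/def2-TZVP the order is kept in 80 of these, turned round in none and too close to call in 10; this pair is one of those counted. Turning to a further pair of the class, take the gap at M06-2X/def2-TZVP as the estimate of the gap at ωB97M-V/def2-TZVP, usually to within 0.6 kcal/mol; a single barrier is another matter: its median move, 1.8 kcal/mol, is at least twice the gap's, 0.3 kcal/mol; what is counted is how the change of level carries through a pair, not the error of either level. This pair's gap moves by 1.0 kcal/mol, beyond the 0.6 kcal/mol that eight of ten keep; the 4-fluorophenyl member has the lower barrier at M06-2X/def2-TZVP and at ωB97M-V/def2-TZVP alike: the order holds.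

How often such an estimate holds was counted on some computed cases of the class; for further cases it may hold less often.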